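`CC(=O)N(C)[C:9]1=[C:8](Cl)[C:4](=[O:6])[C:1](=[O:5])[O:10]1`

Question: which bonds change in this step, and what does the calculation give for it? Chlorine sits on C8 and a nitrogen bearing a methyl group and an acetyl group sits on C9 in the reaction `CC(=O)N(C)[C:9]1=[C:8](Cl)[C:4](=[O:6])[C:1](=[O:5])[O:10]1>>CC(=O)N(C)[C:9]([C:8](Cl)=[C:4]=[O:6])=[O:10].[C-:1]#[O+:5]`. The step drawn here, read from left to right, is a loss of carbon monoxide from a furan-2,3-dione to an alpha-oxoketene. The reactant `CC(=O)N(C)[C:9]1=[C:8](Cl)[C:4](=[O:6])[C:1](=[O:5])[O:10]1` is a five-membered ring with one oxygen in it. C1 bears O5 as a carbonyl oxygen and is bonded to O10 and C4; C4 bears O6 as a second carbonyl oxygen and is bonded to C8; C8 and C9 share a double bond; O10 links C9 to C1. On the product side stand two molecules: carbon monoxide `[C-:1]#[O+:5]`, made up of C1 and O5, and the open-chain alpha-oxoketene `CC(=O)N(C)[C:9](=[O:10])[C:8](Cl)=[C:4]=[O:6]`, with C4 and O6 as its ketene end and C9 as a carbonyl carbon bearing O10 and the nitrogen. Two bonds are gone, O10-C1 and C1-C4, and no new bond joins atoms that were apart. O10-C9 rises to a double bond, C4-C8 rises to a double bond, C8-C9 drops to a single bond, and C1-O5 rises to a triple bond. The geometries come from B3LYP-D3(BJ)/def2-SVP and stay the same at both levels; reaction energies are differences between the separate, relaxed molecules of the two sides; electronic energies in the gas phase are used throughout. For this step the calculation gives a reaction energy of 18.2 kcal/mol at B3LYP/def2-SVP and of 21.4 kcal/mol at B3LYP-D3(BJ)/def2-SVP; that is a shift of +3.2 kcal/mol. In this class, with 350 steps counted, the shift has its median at +3.0 kcal/mol; +2.6 kcal/mol to +3.2 kcal/mol holds eight of ten; this step is among those counted and lies at the upper end of that span. With a further step of this class in hand, add 3.0 kcal/mol to the value at B3LYP/def2-SVP, and the result estimates its reaction energy at B3LYP-D3(BJ)/def2-SVP, with a margin of 0.4 kcal/mol (how far the span above reaches from its median); the margin is on the shift between the two levels alone, not on how accurate either level is. This step by the rule: 18.2 kcal/mol plus 3.0 kcal/mol comes to 21.2 kcal/mol, where B3LYP-D3(BJ)/def2-SVP gives 21.4 kcal/mol; the difference, 0.2 kcal/mol, is inside the margin. B3LYP-D3(BJ)/def2-SVP puts this step's reaction energy too high: on the same geometries ωB97M-V/def2-TZVP gives +13.4 kcal/mol.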